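How high is the barrier of this step, when I keep meeting different numbers for one and the same saddle point?

Look first at the structures as drawn: `Br/[CH:1]=[CH:3]/[CH:8]=[CH2:4].CC(=O)OC[CH:5]=[O:2]>>CC(=O)OC[C@H:5]1[C@@H:1](Br)[CH:3]=[CH:8][CH2:4][O:2]1`. Bromine stands on C1, one end of the carbon chain C1, C3, C8, C4, and the other end, C4, is a bare methylene. In the second molecule C5 and O2 make up the aldehyde group, and C5 carries the acetoxymethyl group.

As drawn, from left to right, this step is a hetero-Diels-Alder reaction of a diene with a heterodienophile.

C1-C5 and C4-O2 form. C1-C3, C8-C4 and C5-O2 each drop to a single bond, while C3-C8 rises to a double bond. The drawn product is a six-membered ring that holds O2. At the transition state the reacting atoms form a ring of six atoms, and the acetoxymethyl group is endo.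

What would one guess from this alone? The forecaster reasoned that the bromine on C1 would do little for the diene. The forecaster judged the aldehyde poorly activated because its ester group stood one methylene away. It reasoned that the strong carbon-oxygen pi bond and a poor orbital match should make the carbonyl group a reluctant partner. The forecaster concluded that all this would weigh against the step. The forecaster argued that exchanging two pi bonds for two sigma bonds would pay, and it expected the new carbon-oxygen single bond to repay the lost carbon-oxygen pi bond only in part. It concluded that the step should release energy in moderate measure.

To answer with a number, we first fix a convention: unless something else is named, an energy here is an electronic energy at ωB97M-V/def2-TZVP on geometries from B3LYP-D3(BJ)/def2-SVP in the gas phase and a barrier is counted from the separated molecules. On that footing the calculation places the saddle point at a 23.5 kcal/mol barrier above the separated molecules, in electronic energy at ωB97M-V/def2-TZVP//B3LYP-D3(BJ)/def2-SVP in the gas phase. The blind forecast of 27.0 kcal/mol for the barrier in electronic energy above the separated molecules at ωB97M-V/def2-TZVP//B3LYP-D3(BJ)/def2-SVP in the gas phase was 3.5 kcal/mol too high.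

Now change the kind of energy, one term at a time. The zero-point term brings us to a 25.8 kcal/mol barrier above the separated molecules, in electronic energy with zero-point energy at ωB97M-V/def2-TZVP//B3LYP-D3(BJ)/def2-SVP in the gas phase. The enthalpy version comes out as a 24.7 kcal/mol barrier above the separated molecules, in enthalpy at ωB97M-V/def2-TZVP//B3LYP-D3(BJ)/def2-SVP in the gas phase. For free energy the calculation has a 39.8 kcal/mol barrier above the separated molecules, in free energy (harmonic, 1 atm) at ωB97M-V/def2-TZVP//B3LYP-D3(BJ)/def2-SVP in the gas phase. Changing how the low modes are handled leads to a 40.4 kcal/mol barrier above the separated molecules, in free energy (low modes after Grimme, 1 atm) at ωB97M-V/def2-TZVP//B3LYP-D3(BJ)/def2-SVP in the gas phase.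

The standard state of a free energy for dissolved species is the reference concentration at which each species is counted, a fixed molarity rather than a fixed gas pressure. Moving to that reference gives a 37.9 kcal/mol barrier above the separated molecules, in free energy (harmonic, 1 M) at ωB97M-V/def2-TZVP//B3LYP-D3(BJ)/def2-SVP in the gas phase. The same move with the low modes treated the other way gives a 38.5 kcal/mol barrier above the separated molecules, in free energy (low modes after Grimme, 1 M) at ωB97M-V/def2-TZVP//B3LYP-D3(BJ)/def2-SVP in the gas phase.

Next, keep the geometries and change the method, and the barrier in electronic energy above the separated molecules in the gas phase, always with the saddle point and the minima on both sides as optimised at B3LYP-D3(BJ)/def2-SVP, comes to 17.0 kcal/mol at B3LYP-D3(BJ)/def2-SVP, 27.3 kcal/mol at B3LYP/6-31G(d), 21.2 kcal/mol at ωB97X-D/def2-SVP, 25.4 kcal/mol at ωB97X-D/def2-TZVP and 23.5 kcal/mol at ωB97M-V/def2-TZVP. Taking the geometry's own level as the reference, in electronic energy in the gas phase, the change from B3LYP-D3(BJ)/def2-SVP to ωB97X-D/def2-SVP//B3LYP-D3(BJ)/def2-SVP raises the barrier, counted from the separated molecules, by 4.2 kcal/mol. Likewise, in electronic energy in the gas phase, the change from B3LYP-D3(BJ)/def2-SVP to ωB97X-D/def2-TZVP//B3LYP-D3(BJ)/def2-SVP raises the barrier, counted from the separated molecules, by 8.4 kcal/mol. The third comparison is this one: in electronic energy in the gas phase, the change from B3LYP-D3(BJ)/def2-SVP to B3LYP/6-31G(d)//B3LYP-D3(BJ)/def2-SVP raises the barrier, counted from the separated molecules, by 10.3 kcal/mol.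

Where does the step lead? The path closes with a reaction energy of -22.9 kcal/mol between the minima at the two ends of the path, in electronic energy at ωB97M-V/def2-TZVP//B3LYP-D3(BJ)/def2-SVP in the gas phase. The geometry's own level has a reaction energy of -20.3 kcal/mol between the minima at the two ends of the path, in electronic energy at B3LYP-D3(BJ)/def2-SVP in the gas phase. The last figure is a reaction energy of -29.8 kcal/mol between the separate, relaxed molecules of the two sides, in electronic energy at ωB97M-V/def2-TZVP//B3LYP-D3(BJ)/def2-SVP in the gas phase. The blind forecast of -21.0 kcal/mol for the reaction energy in electronic energy between the separate, relaxed molecules of the two sides at ωB97M-V/def2-TZVP//B3LYP-D3(BJ)/def2-SVP in the gas phase was 8.8 kcal/mol too high.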